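Question: which bonds have to be made and broken, named by their atom labels, in `Cl[C:8]([CH:2]=[C:7]=[O:9])=[O:1].COC(OC)[CH:5]=[O:10]>>COC(OC)[C@H:5]1[O:1][C:8](Cl)=[CH:2][C:7](=[O:9])[O:10]1`?

As drawn, from left to right, this step is a [4+2] cycloaddition of an alpha-oxoketene with a carbonyl compound to a 1,3-dioxin-4-one.

O1-C5 forms and C7-O10 forms, and these two are the new bonds on the product side; no pair of atoms loses its bond outright. One reactant, `Cl[C:8]([CH:2]=[C:7]=[O:9])=[O:1]`, is an acid chloride and a ketene in one molecule. Its C8 carries the chlorine and the doubly bonded oxygen O1 and is joined to C2, a carbon with one hydrogen; C2 is doubly bonded to the ketene carbon C7, which is doubly bonded to O9. The other reactant, `COC(OC)[CH:5]=[O:10]`, is an aldehyde: its C5 bears one hydrogen, the doubly bonded oxygen O10 and a carbon with two methoxy groups. The product, `COC(OC)[C@H:5]1[O:1][C:8](Cl)=[CH:2][C:7](=[O:9])[O:10]1`, holds one six-membered ring with two ring oxygens. In it, O1 links C5 to C8, and O10 links C5 to C7. O1-C8 drops to a single bond, C2-C7 drops to a single bond, C5-O10 drops to a single bond, and C8-C2 rises to a double bond. On the ring, C8 bears the chlorine, C7 is a carbonyl carbon with O9 outside the ring, and C5, a stereocentre as drawn, bears one hydrogen and the dimethoxymethyl group.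

Each reaction energy is taken between the separate, relaxed molecules of the two sides; the geometries come from B3LYP-D3(BJ)/def2-SVP and stay the same at both levels; electronic energies in the gas phase are used throughout. This step's reaction energy reads -23.0 kcal/mol at B3LYP-D3(BJ)/def2-SVP and -16.4 kcal/mol at B3LYP-D3(BJ)/def2-TZVP: the reaction energy shifts by +6.6 kcal/mol. Among the 473 steps counted for this class, the shift has a median of +7.6 kcal/mol, eight of ten from +6.4 kcal/mol to +9.2 kcal/mol; this step is among those counted and lies inside that span. Given a further step of the class, its reaction energy at B3LYP-D3(BJ)/def2-SVP plus 7.6 kcal/mol stands for the one at B3LYP-D3(BJ)/def2-TZVP, allowing 1.6 kcal/mol (how far the span above reaches from its median); what the margin covers is the shift's spread among the counted steps, not the error of either level. Applied to this step, the rule turns -23.0 kcal/mol into -15.4 kcal/mol (plus 7.6 kcal/mol); the value computed at B3LYP-D3(BJ)/def2-TZVP is -16.4 kcal/mol; 1.0 kcal/mol apart, inside the margin. This step's reaction energy is better taken from ωB97M-V/def2-TZVP, which on the same geometries gives -23.6 kcal/mol.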